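The bonds to make and break, by label, read straight off this drawing: `FC(F)(F)[C:8]([O:3][CH2:5][CH:2]=[CH2:4])=[S:9]>>FC(F)(F)[C:8](=[O:3])[S:9][CH2:4][CH:2]=[CH2:5]`.

As drawn, from left to right, this step is a [3,3] rearrangement of an O-allylic thiono compound to the S-allylic thiolo compound, drawn as one step.

S9-C4 forms and O3-C5 breaks. As drawn, C8-O3 rises to a double bond and S9-C8 drops to a single bond on one side of the molecule, while C5-C2 rises to a double bond and C2-C4 drops to a single bond on the other.

The reactant is a neutral open-chain molecule. C8 carries the trifluoromethyl group, and O3 carries the allyl chain through the methylene C5. C2 is the middle carbon of that chain, with one hydrogen, and C4 is the methylene at its far end.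

The product is also neutral and open-chain. O3 is now the carbonyl oxygen on C8, and S9 links C8 to the allyl chain through the methylene C4. C5 is now the methylene at the far end of the chain.

At the saddle point the reacting atoms form a ring of six atoms, in a chair shape.

Every barrier is taken from the reactant at its lowest located minimum; every structure stays as optimised in the gas phase; a solvent model changes the energy alone; one level serves throughout, B3LYP-D3(BJ)/def2-SVP, and the energies are electronic. The barrier of this step is 24.7 kcal/mol in the gas phase, 22.3 kcal/mol in a conductor-like polarizable continuum model of acetonitrile, a shift of -2.4 kcal/mol with the change of medium. Among the steps counted for the class, 367 in all, the shifts centre on a median of -1.6 kcal/mol, with eight of ten inside -2.5 kcal/mol to -0.5 kcal/mol; this step is one of the counted; it lies within that span. If a further step of this class is in question, the barrier in the gas phase less 1.6 kcal/mol serves as the estimate of the one in the conductor-like model of acetonitrile, the margin being 1.1 kcal/mol, the span's greatest distance from the median; the margin is as wide as the shift scatters in the class and says nothing of a model's accuracy; with 1.1 kcal/mol of margin on 1.6 kcal/mol, eight cases of ten share the sign of the shift, while its size runs from -2.5 kcal/mol to -0.5 kcal/mol. Carried out on this step, the rule gives 24.7 kcal/mol less 1.6 kcal/mol, that is 23.1 kcal/mol, beside 22.3 kcal/mol computed in the conductor-like model of acetonitrile, and that leaves 0.8 kcal/mol, inside the margin; the barrier in the gas phase, left as it is, lies 2.4 kcal/mol from the value computed in the conductor-like model of acetonitrile.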